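`C[C:3]([CH3:8])=[C:9](C)[C:2](C1CC1)=[O:7]>>C[C:3](=[CH2:8])/[C:9](C)=[C:2](/C1CC1)[OH:7]`

`C[C:3]([CH3:8])=[C:9](C)[C:2](c1ccc(C#N)cc1)=[O:7]>>C[C:3](=[CH2:8])/[C:9](C)=[C:2](/c1ccc(C#N)cc1)[OH:7]`

Taken from left to right as drawn, each of the two reactions is a [1,5] sigmatropic shift of hydrogen from a methyl group, cis to the carbonyl group, to the oxygen of an enone or enal, giving a dienol.

Both members share one chain of atoms: H8, C8, C3, C9, C2 and O7. On the left-hand side of each stands an enone: C3 carries the methyl carbon C8, which bears H8, and C3 is doubly bonded to C9; C9 is singly bonded to C2, and C2 is doubly bonded to O7. On the right-hand side of each stands a dienol, in which the former H8 is bonded to O7. The bond H8-O7 forms, and the bond H8-C8 breaks. C8-C3 rises to a double bond, and C9-C2 rises to a double bond. C3-C9 drops to a single bond, and C2-O7 drops to a single bond. The one group that changes between the members stands directly on C2, an atom whose bonds change, on both sides of each reaction. In the cyclopropyl member it is a three-membered carbon ring, joined to C2 through one ring carbon. In the 4-cyanophenyl member it is a benzene ring, joined to C2 through one ring carbon, with the cyano group on the ring carbon opposite that one. On the left-hand side, C2 is the carbonyl carbon that bears this group; on the right-hand side, it bears this group, the hydroxyl oxygen O7 and the double bond to C9.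

In the solvent model no structure is relaxed again: reactants and products stand as optimised in the gas phase; right-hand side less left-hand side, taken between the reactant and the product, each at its lowest located minimum: that is either member's reaction energy; what is compared throughout is the electronic reaction energy at B3LYP-D3(BJ)/def2-SVP; a difference of 1.0 kcal/mol or less is too close to call; above that, the lower reaction energy is the more negative or less positive one. The cyclopropyl member has a reaction energy of 12.1 kcal/mol in the gas phase, the 4-cyanophenyl member one of 10.5 kcal/mol: a difference of 1.6 kcal/mol, and the 4-cyanophenyl member lies lower. In a conductor-like polarizable continuum model of toluene the cyclopropyl member shows a reaction energy of 12.6 kcal/mol, the 4-cyanophenyl member one of 10.8 kcal/mol; the difference comes to 1.8 kcal/mol, and the lower value belongs to the 4-cyanophenyl member. Subtracting the cyclopropyl member's reaction energy from the 4-cyanophenyl member's gives the energy of a formal exchange: the 4-cyanophenyl member's reaction forwards, the cyclopropyl member's backwards. As the medium changes, the cyclopropyl member's reaction energy shifts by +0.5 kcal/mol, the 4-cyanophenyl member's by +0.3 kcal/mol; the difference between the two changes by 0.2 kcal/mol, from -1.6 kcal/mol to -1.8 kcal/mol. Within the class (148 counted pairs from 120 reactions), one reaction energy shifts by 0.5 kcal/mol and a pair's difference by 0.2 kcal/mol (median sizes); in eight pairs out of ten the difference changes by 0.4 kcal/mol at most; a lower member is named in the gas phase in 89 pairs; in the conductor-like model of toluene that member stays lower in 86, gives way in none, and the call is too close in 3; this pair was itself counted for the class. Looking ahead to the next pair of this class, take the difference in the conductor-like model of toluene to be its value in the gas phase: within 0.4 kcal/mol of that value eight times out of ten; of the 89 ranked pairs the ranking survives in 86; single reaction energies are shifted at least twice as much, 0.5 kcal/mol against 0.2 kcal/mol in the median; the 0.4 kcal/mol reflects how the differences scatter, not how accurate the continuum model is. Held against that rule, this pair's difference changes by 0.2 kcal/mol, within the rule's 0.4 kcal/mol; and the 4-cyanophenyl member keeps the lower reaction energy from the gas phase to the conductor-like model of toluene.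

How often such an estimate holds was counted on some computed cases of the class; for further cases it may hold less often.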